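What happens in the step `COC[c:3]1nc[cH:4][n:5][n:2]1.CC(C)(F)[C:7]#[CH:1]>>COC[c:3]1nc[cH:4][cH:1][c:7]1C(C)(C)F.[N:5]#[N:2]`, and how high is its barrier?

The triazine `COC[c:3]1nc[cH:4][n:5][n:2]1` carries a methoxymethyl group on C3, whose ring neighbours are N2 and a further ring nitrogen. C4 bears a hydrogen, and its ring neighbours are N5 and a ring carbon that also bears a hydrogen. N2 and N5 are bonded to each other and link C3 to C4 through the ring, and C3 and C4 stand opposite each other in this six-membered ring. The alkyne `[CH:1]#[C:7]C(C)(C)F` has a hydrogen on its terminal carbon C1, while its inner carbon C7 carries a carbon that bears two methyl groups and a fluorine atom.

The step drawn here, read from left to right, is a Diels-Alder reaction of a triazine or pyridazine with an alkyne in which dinitrogen leaves in the same kinetic step. From the saddle point the path followed at this level leads down to the aromatic ring and dinitrogen and passes the bicyclic adduct's geometry without stopping at a minimum.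

Two bonds form between the two molecules: C3-C7 joins the ring carbon with the methoxymethyl group to the substituted alkyne carbon, and C4-C1 joins the ring carbon with the hydrogen to the terminal alkyne carbon. Two bonds break: C3-N2 and N5-C4, the ring bonds that tie N2 and N5 to the carbons of the triazine. N2 and N5 leave as `N#N`. C7-C1, drawn as a triple bond in the alkyne, stands as a ring bond in the product. That product, `COC[c:3]1nc[cH:4][cH:1][c:7]1C(C)(C)F`, is a pyridine with the new carbon sequence C3, C7, C1, C4 in its ring: C3 bears the methoxymethyl group, C7 the carbon with the two methyl groups and the fluorine atom, and C1 and C4 a hydrogen each.

Both barriers start from the separated molecules; B3LYP-D3(BJ)/def2-SVP is the level of geometries, harmonic frequencies and energies alike; the gases are ideal, 1 atm each, 298.15 K; in this class two molecules meet at the saddle point. To reach a free energy of activation the electronic barrier is corrected for zero-point energy, for thermal enthalpy and, through minus the temperature times its change, for entropy. +14.8 kcal/mol: that is the correction of this step, whose barrier is 19.1 kcal/mol in electronic energy and 33.9 kcal/mol in free energy. At the saddle point the two partners travel and tumble as one body; the free motion that is lost shows in the entropy term, +14.6 kcal/mol by itself. The class is counted over 296 steps: their median correction is +14.1 kcal/mol, and four in five of them fall between +12.9 kcal/mol and +15.4 kcal/mol; the step told here lies inside that range. Add 14.1 kcal/mol to a further step's electronic barrier to estimate its barrier in free energy; of the class's counted steps at least four in five lay within the margin, 1.3 kcal/mol. Applied here the rule yields 33.2 kcal/mol, the calculation 33.9 kcal/mol; that leaves 0.7 kcal/mol, which is inside the margin.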